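`CC(=O)[N-:9]/[N+:6](C)=[N:4]/C.COC[CH:8]=[CH2:3]`

The question is which bonds change in this step, where on its path the transition state lies, and how high the barrier stands.

The ring of atoms in which the bonds change holds five atoms, N9, N6 and N4 from one partner and C3 and C8 from the other, and the reaction as drawn is `CC(=O)[N-:9]/[N+:6](C)=[N:4]/C.COC[CH:8]=[CH2:3]>>COC[C@@H:8]1[N:9](C(C)=O)[N:6](C)[N:4](C)[CH2:3]1`.

As drawn, from left to right, this step is a 1,3-dipolar cycloaddition of an azimine to an alkene.

One partner, `CC(=O)[N-:9]/[N+:6](C)=[N:4]/C`, is a chain of three nitrogens. N9 bears the formal negative charge and the acetyl group, N6 bears the formal positive charge and a methyl group, and N4 bears a methyl group and is drawn double-bonded to N6. The other partner, `COC[CH:8]=[CH2:3]`, has its double bond between C8 and C3; C8 carries the methoxymethyl group and C3 is a methylene end.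

Two bonds form: N4-C3 joins one end of the nitrogen chain to the methylene end, and N9-C8 joins the other end to the substituted carbon. C3-C8 drops to a single bond, and N4-N6 drops to a single bond. The formal charges on N6 and N9 are gone in the product `COC[C@H:8]1[CH2:3][N:4](C)[N:6](C)[N:9]1C(C)=O`, where N9, N6, N4, C3 and C8 form a saturated ring that keeps the acetyl group on N9, the methyl groups on N6 and N4 and the methoxymethyl group on C8. The transition state is exo, with the methoxymethyl group as the reference group.

For the path that comes next, barriers are counted from the complex of the two partners; unless something else is named they are given in electronic energy, in the gas phase, at B3LYP-D3(BJ)/def2-SVP. Here by bond order is meant the Wiberg bond order in the IAO basis.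

The atom pairs to watch are N4 with C3 and N9 with C8, the two pairs that end up bonded in the ring. 26% into the stretch of the path in which the bonds change, the electronic energy at B3LYP-D3(BJ)/def2-SVP in the gas phase stands at 9.3 kcal/mol above the complex of the two partners; N4-C3 is 2.42 Å long (bond order 0.13), N9-C8 is 2.43 Å long (0.12).

Where does the transition state lie on this path? The transition state comes at 54% of the stretch of the path in which the bonds change. How far have the bond changes come at that point? Judged by how far the bond changes have come, the transition state is central. How high does the transition state stand? The step has a barrier in electronic energy above the complex of the two partners at B3LYP-D3(BJ)/def2-SVP in the gas phase that comes to 14.2 kcal/mol, and beside it stands a barrier in electronic energy above the complex of the two partners at ωB97M-V/def2-TZVP//B3LYP-D3(BJ)/def2-SVP in the gas phase that comes to 18.0 kcal/mol. Along the path the bonds change in one stage.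

The atom pairs N4 with C3 and N9 with C8 come up once more, now as the new bonds of the ring. 98% into the stretch of the path in which the bonds change, the electronic energy at B3LYP-D3(BJ)/def2-SVP in the gas phase stands at 16.9 kcal/mol below the complex of the two partners; N4-C3 is 1.49 Å long (bond order 0.97), N9-C8 is 1.67 Å long (0.86).

At 98% of that stretch the path is not yet at its end: the energy there lies 12.0 kcal/mol above the minimum at the product end of the path. The step has a reaction energy of -28.9 kcal/mol in electronic energy between the minima at the two ends of the path at B3LYP-D3(BJ)/def2-SVP in the gas phase.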